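Look at what hangs on the ring of `COc1ccccc1-[n:9]1[n:1][c:2](C)[o:5][c:3]1=O`: N9 carries a benzene ring with a methoxy group on the neighbouring ring carbon, C2 carries a methyl group, and C3 carries a carbonyl oxygen. N1 and O5 bear no substituent, and none of these five atoms bears a hydrogen. The step as drawn is `COc1ccccc1-[n:9]1[n:1][c:2](C)[o:5][c:3]1=O>>COc1ccccc1[N-:9][N+:1]#[C:2]C.O=[C:3]=[O:5]`. As drawn, from left to right, this step is a loss of carbon dioxide from a 1,3,4-oxadiazol-2(3H)-one to a nitrile imine.

The heterocycle has five members: two nitrogens, two carbons and one oxygen. N9 and N1 are neighbours, with C2 on N1, O5 on C2, and C3 between O5 and N9. Two bonds break, C2-O5 and N9-C3, and the ring opens. C3, O5 and the carbonyl oxygen make up `O=[C:3]=[O:5]`. C3-O5 rises to a double bond, and C3 ends with a double bond to each oxygen. The other product, `C[C:2]#[N+:1][N-:9]c1ccccc1OC`, is an open chain running from the methyl group through C2 and N1 to N9, with the methoxy-bearing benzene ring at its end. C2-N1 is drawn double in the ring and triple in this product. The reactant is drawn with no formal charges; in this product N1 carries a formal positive charge and N9 a formal negative charge.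

The barriers told here are electronic energies, all at B3LYP-D3(BJ)/def2-SVP; the structures are the gas-phase ones throughout, and a solvent model is laid on them in single-point calculations; every barrier is taken from the reactant at its lowest located minimum. This step has a barrier of 48.4 kcal/mol in a conductor-like polarizable continuum model of acetonitrile and one of 48.5 kcal/mol in the SMD (solvation model based on density) continuum model of acetonitrile: the change of model shifts the barrier by +0.1 kcal/mol. Taking the 111 counted steps of the class together, the median shift of the barrier is +0.5 kcal/mol; eight of ten lie between +0.2 kcal/mol and +0.8 kcal/mol; this step belongs to those counted and lies below that span. With a further step of the class in view, the class's rule gives that step's barrier in the SMD model of acetonitrile as the one in the conductor-like model of acetonitrile plus 0.5 kcal/mol, the margin being 0.3 kcal/mol (so far does the span reach from its median); the margin speaks of the shift alone and leaves open whether either model is right; more than half of the median shift is margin here (0.3 kcal/mol of 0.5 kcal/mol): the direction carries to a further step, the size much less so. For the step at hand, 48.4 kcal/mol plus 0.5 kcal/mol gives 48.9 kcal/mol; the barrier computed in the SMD model of acetonitrile is 48.5 kcal/mol, so that 0.4 kcal/mol lies between the two, outside the margin; had nothing been added, only 0.1 kcal/mol would lie between the two: this step is served better without the rule.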